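`[H]/[N:2]=[C:14](\N)[N:5]1C(=C)[CH:1]1[OH:9]>>C=C([N:5]=[C:14](N)[NH2:2])[CH:1]=[O:9]` is the first reaction, and `N/[N:10]=[N:6]/[C:7](N)=[N+:4]=[CH-:11]>>N[n:10]1[cH:11][n:4][c:7](N)[n:6]1` is the second reaction. Note to self: read both drawings atom by atom, and only then look at what the calculation says.

The first reaction, what goes in. The reactant `[H]/[N:2]=[C:14](\N)[N:5]1C(=C)[CH:1]1[OH:9]` is built around a three-membered ring: the nitrogen N5, the carbon C1, and a third carbon that carries an exocyclic methylene group. C1 bears one hydrogen and a hydroxyl group, which is O9 with H9 on it. N5 has no hydrogen. Its third substituent is the carbon C14, which is double-bonded to the imine nitrogen N2 and single-bonded to an amino group. N2 carries one hydrogen of its own at the start. Walk along the skeleton from the hydroxyl hydrogen: H9, O9, C1, N5, C14, N2. The walk ends at a nitrogen that can take H9, and at the saddle point the reacting atoms form a ring of six atoms.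

What changes. N2-H9 forms. O9-H9 breaks. C1-N5 breaks, which opens the three-membered ring. Around these, C1-O9 rises to a double bond, C14-N5 rises to a double bond, and C14-N2 drops to a single bond. The product `C=C([N:5]=[C:14](N)[NH2:2])[CH:1]=[O:9]` is an open chain. C1 is now an aldehyde carbon, attached to the carbon that still holds the methylene group, and the same carbon holds N5. C14 ends up with two amino groups, the old one and N2 with H9 added. New at the end: a carbonyl group and, within the guanidine unit, a double bond to N5. Gone: the small ring and the hydroxyl group. Bonds to hydrogen in the reactant, counted off the drawing: two on the methylene group, one on C1, one on O9, one on N2, two on the amino group. That is seven.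

The level is ωB97M-V/def2-TZVP on geometries from B3LYP-D3(BJ)/def2-SVP in the gas phase throughout; each barrier is counted from the minimum at the reactant end of the path. Zero-point and thermal terms come from a frequency calculation at B3LYP-D3(BJ)/def2-SVP, at 298.15 K. For the first reaction, in kcal/mol: 3.9 in electronic energy, 2.5 with zero-point energy, 2.1 as an enthalpy, 3.3 as a free energy (harmonic, 1 atm), 3.0 as a free energy (low modes after Grimme, 1 M).

Now the second reaction. The reactant `N/[N:10]=[N:6]/[C:7](N)=[N+:4]=[CH-:11]` is an open chain with formal charges drawn on it. At one end sits C11, a carbon with one hydrogen and a formal negative charge, double-bonded to N4, which carries the formal positive charge. N4 is also double-bonded to C7. C7 bears an amino group and is single-bonded to N6. N6 is double-bonded to N10, and N10 carries the terminal amino group. The five atoms C11, N4, C7, N6 and N10 make a chain whose two ends are C11 and N10. N10-C11 forms, and no bond breaks. The product `N[n:10]1[cH:11][n:4][c:7](N)[n:6]1` is a five-membered ring of three nitrogens and two carbons, drawn as a delocalised ring with the formal charges gone. The amino groups stay where they were, one on C7 and one on N10, and C11 keeps its hydrogen. Bonds to hydrogen in the reactant: one on C11 and two on each amino group. That is five.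

The barrier of the second reaction, kind by kind, in kcal/mol: 1.4 (electronic energy), 1.4 (with zero-point energy), 0.8 (enthalpy), 2.4 (free energy, harmonic, 1 atm), 2.2 (free energy, low modes after Grimme, 1 M). From 1 atm to 1 M neither free-energy barrier moves: in each reaction one species becomes one saddle point. The low modes' treatment after Grimme moves the first reaction's barrier by about -0.3 and the second's by about -0.1 kcal/mol in the last step, apart from the standard state.

Side by side, off the drawings alone. In both reactants one carbon is bonded to three nitrogens, one of them an amino group, and in both the double bonds around that carbon get redrawn. One reaction opens a ring of three atoms, the other closes a ring of five. Oxygen appears only in the ring opening. Formal charges appear only in the chain that closes. The ring opening has three bonds that form or break, the ring closure a single one.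

Sorting the ring opening and the ring closure by what moves, in the first reaction a hydrogen is among the atoms whose bonds form or break, in the second reaction none is; both start from one molecule and end as one. Ring opening set against ring closure: the first reaction's barrier is the higher by 2.5 kcal/mol in electronic energy; in free energy (low modes after Grimme, 1 M) no more than 1.0 kcal/mol lies between the two. The hop of the hydroxyl hydrogen onto the imine nitrogen has relatives: among the 250 reactions from one molecule, where a hydrogen goes from oxygen to nitrogen, the zero-point step has a median of -3.2 and its first and last tenth at -4.1 and -2.3 kcal/mol: the first reaction's, -1.4 kcal/mol, lies above the last. On the side of the chain that closes end to end, the second reaction's zero-point step, 0.0 kcal/mol, lies above the last tenth of the 5,257 reactions from one molecule with no hydrogen among the atoms whose bonds form or break: median -1.9, first and last tenth -3.3 and -0.8 kcal/mol. Back to the pair itself, ring opening and ring closure: zero-point energy shifts the first reaction's barrier by -1.4 and the second reaction's by 0.0 kcal/mol; 1.4 kcal/mol lies between the two steps, and the lower one is the first reaction's. Recall the tallies of bonds to hydrogen taken off the two reactant drawings: above 2,500 cm-1 the first reaction has seven modes in the reactant and six at the saddle point, the second five and five; in both the first count equals the number of bonds to hydrogen atoms. O9-H9 breaks in the ring opening, and of the two zero-point steps the modes above 2,500 cm-1 give -4.7 in the first reaction and +0.1 kcal/mol in the second, 4.8 kcal/mol apart, the lower in the first reaction; all other modes together give +3.3 in the first and -0.1 kcal/mol in the second. With a hydrogen changing partners in one drawing and all hydrogens keeping theirs in the other, the zero-point step is the lower where a hydrogen is among the atoms whose bonds form or break, as in 79 of 100 pairs of this kind. The modes above 2,500 cm-1 are the stretches of the bonds to hydrogen; in the first reaction the hydrogen whose bond breaks has no such stretch at the saddle point, and that stretch's zero-point energy comes off the barrier.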